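The forecaster could see the drawn structures, the bonds that change, the level, the medium and the question asked, and it could see no number from the calculation. The step as drawn is `O=[N+]([O-])c1ccc([N:2]=[N+:1]=[N-:9])cc1.C[Se][CH:8]=[CH2:5]>>C[Se][C@@H:8]1[N:2](c2ccc([N+](=O)[O-])cc2)[N:1]=[N:9][CH2:5]1`. As drawn, from left to right, this step is a 1,3-dipolar cycloaddition of an azide to an alkene. Partner A is `[N-:9]=[N+:1]=[N:2]c1ccc([N+](=O)[O-])cc1`, which bears N1, N2 and N9, and partner B is `[CH2:5]=[CH:8][Se]C`, which bears C5 and C8.

In partner A the aryl ring carries a nitro group para to the azide. That ring is bonded to N2, with N1 in the middle of the chain and N9 at its end. In partner B the selenium atom, with its methyl group, is bonded to C8, and C5 is the methylene end of the alkene. Two new bonds form, N2-C8 and N9-C5, and the product contains a ring of five atoms: N2, N1, N9, C5 and C8. In that ring C8 keeps the selenium group and N2 keeps the aryl ring. C8-C5 drops to a single bond, and N2-N1 drops to a single bond.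

From these structures the forecaster reasoned that the lone pairs on selenium would push electron density into the alkene. It reasoned that C5 would then be the nucleophilic end of partner B. The forecaster argued that the nitrophenyl group would draw electron density out of partner A and make N9 the most electrophilic atom of the azide. The main orbital interaction should then be that of the highest occupied orbital of partner B with the lowest unoccupied orbital of partner A. The N9-C5 bond was therefore expected to build up first. The forecaster concluded that N9-C5 would be noticeably shorter than N2-C8 at the transition state. It thought that the selenium-bearing carbon would stabilise developing positive character and let N2-C8 form late. For the barrier the forecaster reasoned that the push-pull match of the two partners would lower the electronic barrier. It assumed that bringing two molecules together would add a further cost in free energy. Its barrier in free energy was expected to combine these two terms. Both forming bonds were expected to remain long at the saddle point compared with their final values. The forecaster assumed a strongly exothermic step and judged that the transition state should lie early.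

The calculation locates a saddle point with a single imaginary frequency of 355i cm-1, and the path has a single stage. The optimised structure has N9-C5 at 2.03 Å at the transition state. The forecast of 2.05 Å for N9-C5 is 0.02 Å longer than the calculated value and counts as a hit. The other forming bond comes with N2-C8 at 2.29 Å. The forecast of 2.35 Å for N2-C8 is 0.06 Å longer than the calculated value and counts as a hit. The ring of the product carries N2-C8 at 1.45 Å at the product end of the path and N9-C5 at 1.47 Å. Both new bonds take part in the motion across the saddle point: of the stretching of the two forming bonds in the imaginary mode, N9-C5 makes up 68%.

Bonding comes next, and by bond order is meant the Wiberg bond order in the IAO basis, by charge the IAO charge, at B3LYP-D3(BJ)/def2-SVP. The forming bonds appear as N2-C8 with a bond order of 0.25 at the transition state and N9-C5 with a bond order of 0.43. Among the bonds of the starting molecules the calculation shows N2-N1 with a bond order of 1.36, C8-C5 with a bond order of 1.50 and N9-N1 with a bond order of 2.06. N2-C8 stands at 25% of its change in bond order, and N9-C5 stands at 43% of its change in bond order. On average the two forming bonds stand at 34% of their change in bond order. The blind forecast that the transition state would be early holds: the saddle point is early. Along the path N9-C5 changes before N2-C8. Charge also passes between the molecules: partner A has taken up 0.17 e of charge at the transition state, and partner B has given up 0.17 e of charge at the transition state.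

For the energies that now enter, unless the sentence names something else, read every energy as free energy (low modes after Grimme, 1 M) at ωB97M-V/def2-TZVP on geometries from B3LYP-D3(BJ)/def2-SVP in the gas phase and every barrier as measured from the separated molecules. Over the whole step the calculation has a -16.2 kcal/mol reaction energy at ωB97M-V/def2-TZVP//B3LYP-D3(BJ)/def2-SVP in the gas phase, in free energy (low modes after Grimme, 1 M), between the separate, relaxed molecules of the two sides. The saddle point itself requires 23.8 kcal/mol of electronic energy to distort partner A into its transition-state shape at B3LYP-D3(BJ)/def2-SVP in the gas phase. Partner B needs 7.0 kcal/mol of electronic energy to distort partner B into its transition-state shape at B3LYP-D3(BJ)/def2-SVP in the gas phase. Between the two stands an electronic interaction energy of -19.4 kcal/mol between the two distorted partners at the transition state at B3LYP-D3(BJ)/def2-SVP in the gas phase. The profile has a barrier of 11.5 kcal/mol at B3LYP-D3(BJ)/def2-SVP in the gas phase, in electronic energy, above the separated molecules. The final energy of the step is a barrier of 31.7 kcal/mol at ωB97M-V/def2-TZVP//B3LYP-D3(BJ)/def2-SVP in the gas phase, in free energy (low modes after Grimme, 1 M), above the separated molecules. The blind forecast of 25.0 kcal/mol for the barrier in free energy (low modes after Grimme, 1 M) above the separated molecules at ωB97M-V/def2-TZVP//B3LYP-D3(BJ)/def2-SVP in the gas phase lies 6.7 kcal/mol under the calculated value.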